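In `N/[N:8]=[CH:2]\N[NH:1][CH:6]=O>>N[N:8]([CH:6]=O)[CH:2]1N[NH:1]1`, the bonds that have to be made are N1-C2 and C6-N8, and the bond that has to be broken is N1-C6. In this step two carbon-nitrogen bonds form, a carbon-nitrogen bond breaks and a carbon-nitrogen double bond becomes a single bond; the steps of its class, steps that start from one molecule, taken from a public data set and computed anew, all share this pattern of bonds between the same elements. Membership goes by the changing bonds and by which of them share an atom, not by what else the molecule bears; the largest member has 10 non-hydrogen atoms. The reactant is one open chain of seven non-hydrogen atoms: four nitrogens, two carbons and one oxygen. At one end of the chain stands an amino group, bonded to N8. N8 is doubly bonded to C2, and C2 carries one hydrogen and an unlabelled nitrogen. That nitrogen bears one hydrogen and is joined to N1. N1 bears one hydrogen and the formyl group, whose carbon is C6 and whose oxygen closes the chain. At the saddle point, the reacting atoms N1, C2, C6 and N8 form a ring of four atoms. C2-N8 drops to a single bond. New in the product is a three-membered ring of C2, N1 and the unlabelled nitrogen. C2 now bears both ring nitrogens, N8 and its hydrogen. N8 bears the amino group, C2 and the formyl group, and N1 bears its hydrogen and the two ring partners. The two barriers told here count from the minimum at the reactant end of the path; in this class one molecule passes through the saddle point; all at B3LYP-D3(BJ)/def2-SVP in the gas phase, the geometries and harmonic frequencies too. No vibration is ever at rest; what all of them keep at absolute zero is the zero-point energy, and its change enters the barrier. This step's barrier goes from 79.3 kcal/mol in electronic energy to 77.5 kcal/mol with zero-point energy: by -1.8 kcal/mol. Counted over 97 of the class's steps, the correction has a median of -1.9 kcal/mol; the middle four fifths reach from -3.4 kcal/mol to -1.0 kcal/mol; the step told here lies inside that range. Taking 1.9 kcal/mol off the electronic barrier of each of these steps gave the one with zero-point energy to within 1.5 kcal/mol in at least four cases in five: the margin to keep. What the median correction gives here, 77.4 kcal/mol, misses the computed 77.5 kcal/mol by 0.1 kcal/mol: inside the margin.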